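Question: how high is the barrier of the step `C=C[N:6]=[N+:9]=[N-:5].CCC(=O)/[CH:1]=[CH:3]\C>>C=C[N:6]1[N:9]=[N:5][C@H:3](C)[C@@H:1]1C(=O)CC`, how long are the two forming bonds at its transition state, and what kind of transition state is it?

The forecaster could see the structures, the bonds that change, the level, the medium and what was asked; it could see no number of the calculation. The step drawn here, read from left to right, is a 1,3-dipolar cycloaddition of an azide to an alkene. Partner A is `C=C[N:6]=[N+:9]=[N-:5]`, which bears N5, N6 and N9, and partner B is `C/[CH:3]=[CH:1]\C(=O)CC`, which bears C1 and C3.

The drawn structures give the starting point. Partner A holds a chain of three nitrogens, with the vinyl group on N6, the positive formal charge on N9 and the negative formal charge on the terminal N5. In partner B, a double bond joins C1 and C3. C1 carries the ketone and C3 carries the methyl group. Two bonds form, N6-C1 and N5-C3, and the product holds a ring of five atoms. As drawn, N6-N9 drops to a single bond, and C1-C3 drops to a single bond as well.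

The forecaster mistakenly reasoned that N5 would carry the largest share of the nucleophilic character of the dipole, a share that in an azide belongs to the substituted nitrogen, here N6. It reasoned that the carbonyl group on C1 would polarize the alkene and make C3 the electrophilic end. The forecaster expected N5-C3 to be the shorter of the two forming bonds at the transition state, and it expected N6-C1 to be the longer. The forecaster reasoned that the ketone should speed the addition. It thought the cis substitution and the vinyl group would partly offset that gain. The forecaster judged the barrier from that balance. The forecaster reasoned that an exothermic exchange of two pi bonds for two sigma bonds would put the transition state before the midpoint of bond formation. It expected substantial geometric reorganization too, and it concluded that the transition state would be central.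

Now the calculation. What follows is electronic energy at PBE0-D3(BJ)/def2-TZVP on geometries from B3LYP-D3(BJ)/def2-SVP in the gas phase wherever nothing else is named, with each barrier counted from the separated molecules. The path runs in one stage. The saddle point between the two sides carries a single imaginary frequency of 388i cm-1. A first figure for the climb is a 13.7 kcal/mol barrier in electronic energy above the separated molecules at B3LYP-D3(BJ)/def2-SVP in the gas phase. The figure that answers the question is a 16.4 kcal/mol barrier in electronic energy above the separated molecules at PBE0-D3(BJ)/def2-TZVP//B3LYP-D3(BJ)/def2-SVP in the gas phase. The blind forecast of 21.0 kcal/mol for the barrier in electronic energy above the separated molecules at PBE0-D3(BJ)/def2-TZVP//B3LYP-D3(BJ)/def2-SVP in the gas phase was 4.6 kcal/mol too high.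

The step as a whole comes with a reaction energy of -32.6 kcal/mol in electronic energy between the separate, relaxed molecules of the two sides at PBE0-D3(BJ)/def2-TZVP//B3LYP-D3(BJ)/def2-SVP in the gas phase. Reaching the saddle point asks work of both molecules. The electronic distortion energy of partner A at B3LYP-D3(BJ)/def2-SVP in the gas phase, 24.3 kcal/mol, is larger than that of partner B, 9.0 kcal/mol. Set against that work stands an electronic interaction energy of -19.5 kcal/mol between the two distorted partners at the transition state at B3LYP-D3(BJ)/def2-SVP in the gas phase.

Next comes the geometry of the saddle point. At the transition state the reacting atoms form a ring of five atoms. The arrangement is s-cis, with the carbonyl oxygen on the same side of its bond to C1 as the double bond C1-C3. The optimised structure has an N6-C1 distance of 2.19 Å at the transition state. The forecast of 2.35 Å for N6-C1 was 0.16 Å too long. The second forming bond comes out with an N5-C3 distance of 1.99 Å. The forecast of 2.12 Å for N5-C3 was 0.13 Å too long, which counts as a hit. For comparison, the path ends with an N6-C1 distance of 1.46 Å at the product end of the path and an N5-C3 distance of 1.49 Å.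

How far have the bonds come at the saddle point? The charges are IAO charges and the bond orders are of Wiberg's kind, in the IAO basis, at B3LYP-D3(BJ)/def2-SVP. The forming bonds stand at a bond order of 0.30 for N6-C1 at the transition state and a bond order of 0.45 for N5-C3. Among the bonds that the partners bring along, the computed structure has a bond order of 1.38 for N6-N9, a bond order of 1.41 for C1-C3 and a bond order of 2.06 for N9-N5. N6-C1 has covered 31% of the way to its product bond order, and N5-C3 has covered 46% of the way to its product bond order. The calculation assigns a synchronicity of 0.81 at the transition state. The two forming bonds have made 39% of their change in bond order on average at the transition state. As to the look of the transition state, the blind forecast that the transition state would be central does not hold: the transition state is early.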